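The alcohol `FC(F)[CH2:4][OH:5]` bears a difluoromethyl group on C4, the carbon that also holds H4 and the hydroxyl oxygen O5. The imine `CC(C)C[N:3]=[CH2:9]` has an isobutyl group on N3 and an unsubstituted methylene end at C9. The reaction as drawn is `FC(F)[CH2:4][OH:5].CC(C)C[N:3]=[CH2:9]>>FC(F)[CH:4]=[O:5].CC(C)C[NH:3][CH3:9]`. As drawn, from left to right, this step is an uncatalysed transfer of two hydrogens from an alcohol to an imine. Two bonds form, H4-C9 and H5-N3, and two break, H4-C4 and O5-H5. C4-O5 gains double-bond character and C9-N3 drops to a single bond.

The forecaster reasoned that a transfer of this kind would need the partners to line up in a cyclic arrangement and move two hydrogens at once. The forecaster also expected charge separation to build up as H4-C4 stretches. The difluoromethyl group was thought to make C4 a poorer hydride donor. The methylene end at C9 should be an accessible and electrophilic acceptor. N3 should serve as a reasonably basic proton acceptor. The forecaster concluded that the penalty at C4 and the help from the imine would balance against each other in the barrier. For the overall energy, the forecaster reasoned that turning the alcohol into an aldehyde would cost energy. The two fluorines were thought to make the carbonyl less favourable still. Turning the imine into an amine should release a somewhat larger amount. The forecaster concluded that these effects would nearly cancel and leave the step exothermic.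

Unless the sentence names something else, read every energy as electronic energy at ωB97M-V/def2-TZVP on geometries from B3LYP-D3(BJ)/def2-SVP in the gas phase and every barrier as measured from the separated molecules. The calculation gives a barrier of 27.7 kcal/mol at ωB97M-V/def2-TZVP//B3LYP-D3(BJ)/def2-SVP in the gas phase, in electronic energy, above the separated molecules. The blind forecast of 34.0 kcal/mol for the barrier in electronic energy above the separated molecules at ωB97M-V/def2-TZVP//B3LYP-D3(BJ)/def2-SVP in the gas phase lies 6.3 kcal/mol over the calculated value.

The first correction is zero-point energy, which brings a barrier of 26.2 kcal/mol at ωB97M-V/def2-TZVP//B3LYP-D3(BJ)/def2-SVP in the gas phase, in electronic energy with zero-point energy, above the separated molecules. Thermal terms then lead to a barrier of 25.6 kcal/mol at ωB97M-V/def2-TZVP//B3LYP-D3(BJ)/def2-SVP in the gas phase, in enthalpy, above the separated molecules. Free energy comes next, with a barrier of 38.4 kcal/mol at ωB97M-V/def2-TZVP//B3LYP-D3(BJ)/def2-SVP in the gas phase, in free energy (harmonic, 1 atm), above the separated molecules. The treatment of low modes after Grimme gives each vibration an entropy between that of a harmonic oscillator and that of a free rotor, closer to the rotor the softer the vibration, and it leaves zero-point energy and enthalpy harmonic. That treatment arrives at a barrier of 39.5 kcal/mol at ωB97M-V/def2-TZVP//B3LYP-D3(BJ)/def2-SVP in the gas phase, in free energy (low modes after Grimme, 1 atm), above the separated molecules. The other standard state gives a barrier of 37.6 kcal/mol at ωB97M-V/def2-TZVP//B3LYP-D3(BJ)/def2-SVP in the gas phase, in free energy (low modes after Grimme, 1 M), above the separated molecules. Its harmonic counterpart is a barrier of 36.5 kcal/mol at ωB97M-V/def2-TZVP//B3LYP-D3(BJ)/def2-SVP in the gas phase, in free energy (harmonic, 1 M), above the separated molecules.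

The path shows a reaction energy of 8.5 kcal/mol at B3LYP-D3(BJ)/def2-SVP in the gas phase, in electronic energy, between the minima at the two ends of the path. It also shows a reaction energy of 8.8 kcal/mol at ωB97M-V/def2-TZVP//B3LYP-D3(BJ)/def2-SVP in the gas phase, in electronic energy, between the minima at the two ends of the path. The step comes to a reaction energy of 1.1 kcal/mol at ωB97M-V/def2-TZVP//B3LYP-D3(BJ)/def2-SVP in the gas phase, in electronic energy, between the separate, relaxed molecules of the two sides. The blind forecast of -3.0 kcal/mol for the reaction energy in electronic energy between the separate, relaxed molecules of the two sides at ωB97M-V/def2-TZVP//B3LYP-D3(BJ)/def2-SVP in the gas phase lies 4.1 kcal/mol under the calculated value.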